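How evenly do the two carbon-sulfur bonds of this ring let go at the transition state? I start from the drawing: `CO[C:5]1=[C:1](OC(C)C)[CH2:2][S:6](=O)(=O)[CH2:7]1>>CO[C:5]([C:1](OC(C)C)=[CH2:2])=[CH2:7].O=[S:6]=O`. The step drawn here, read from left to right, is a cheletropic loss of sulfur dioxide from a 3-sulfolene to a diene.

I read the reactant. It is a five-membered ring. S6 holds two oxygens and two ring carbons. C1 carries the isopropoxy group, and C5 carries the methoxy group. C2 is bonded to C1, and C7 is bonded to C5. So each bond to sulfur has its own neighbouring oxygen group.

Now the bookkeeping. C2-S6 and C7-S6 break. In the carbon frame, C2-C1 rises to a double bond, C5-C7 rises to a double bond, and C1-C5 drops to a single bond.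

What do the two breaking bonds look like at the start? The optimised reactant has C2-S6 at 1.83 Å at the reactant end of the path and C7-S6 at 1.83 Å. Which one has stretched further at the saddle point? I go there and measure: the calculation has C2-S6 at 2.05 Å and C7-S6 at 2.37 Å at the transition state.

Length is one gauge, so I take a second one. Bond orders are Wiberg bond orders in the IAO basis and charges are IAO charges, at B3LYP-D3(BJ)/def2-SVP. I read C2-S6 with a bond order of 0.54 at the transition state and C7-S6 with a bond order of 0.33. How far has each bond travelled? C2-S6 has covered 33% of the way to its product bond order, and C7-S6 has covered 57% of the way to its product bond order. At the transition state, C7-S6 is further along than C2-S6. The step carries a synchronicity of 0.74 at the transition state.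

What happens to the charge on sulfur? I compare S6 with a charge of 1.93 e at the reactant end of the path with S6 with a charge of 1.56 e at the transition state.

Where does this point lie between the two ends? This is a central transition state. Is there any intermediate stop? The path runs in one stage.

Now I turn to energy. Unless something else is named, barriers are counted from the minimum at the reactant end of the path and given in electronic energy, in the gas phase, at ωB97M-V/def2-TZVP//B3LYP-D3(BJ)/def2-SVP. The climb comes out as a 32.4 kcal/mol barrier at ωB97M-V/def2-TZVP//B3LYP-D3(BJ)/def2-SVP in the gas phase, in electronic energy, above the minimum at the reactant end of the path. And where does the step end? The calculation closes the path with a reaction energy of 12.0 kcal/mol at ωB97M-V/def2-TZVP//B3LYP-D3(BJ)/def2-SVP in the gas phase, in electronic energy, between the minima at the two ends of the path.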